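Note to self, groups on and next to the reacting atoms, straight off the drawing: `CO[c:4]1[cH:3][cH:7]oc(=O)[cH:9]1.C[C:5]#[C:2]C>>CO[C:4]1=[CH:3][C@H:7]2OC(=O)[C@@H:9]1[C:5](C)=[C:2]2C`. As drawn, from left to right, this step is a Diels-Alder reaction of a 2-pyrone with an alkyne.

Start with the pyrone, `CO[c:4]1[cH:3][cH:7]oc(=O)[cH:9]1`. Its ring has six members, five carbons and one oxygen, and it holds an ester group: the ring oxygen and the carbonyl carbon are bonded to each other. The two ring carbons that react are C7 and C9. C7 carries one hydrogen and is bonded directly to the ring oxygen. C9 also carries one hydrogen, and its neighbour on one side is the carbonyl carbon. Its neighbour on the other side is C4, which bears the methoxy group, so that group stands directly next to a reacting atom. C3 lies between C4 and C7 and carries one hydrogen. Read around the carbon side of the ring, the chain runs C9, C4, C3, C7, and the ester group links its two ends.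

The partner is the alkyne `C[C:5]#[C:2]C`. C5 and C2 are joined by the triple bond, and each of them carries one methyl group. Both ends of the alkyne are substituted in the same way as drawn.

Now the bonds, with the labels read off the reaction. C9-C5 forms and C7-C2 forms, which makes two new carbon-carbon bonds, and no bond breaks. Inside the pyrone ring, C9-C4 drops to a single bond, C3-C7 drops to a single bond, and C4-C3 rises to a double bond. C5-C2, a triple bond in the alkyne, is a double bond in the product.

The product is `CO[C:4]1=[CH:3][C@H:7]2OC(=O)[C@@H:9]1[C:5](C)=[C:2]2C`. New in it is a six-membered carbon ring, C9, C4, C3, C7, C2, C5, bridged between C7 and C9 by the ester group. Each of C7 and C9 now bears a hydrogen, a bond to the ester group and two ring carbons.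

B3LYP-D3(BJ)/def2-SVP for energies, geometries and harmonic frequencies alike, ideal gases at 298.15 K and 1 atm each; in this class two molecules meet at the saddle point, and barriers count from the separated molecules. A Gibbs free energy of activation adds to the electronic barrier the changes in zero-point energy, thermal enthalpy and, times minus the temperature, entropy. A correction of +13.5 kcal/mol leads from 25.0 kcal/mol in electronic energy to 38.5 kcal/mol in free energy. The entropy term alone comes to +13.2 kcal/mol: at the saddle point two molecules move as one unit, and free motion has turned into vibration. Over 157 counted reactions of the class: a median of +13.5 kcal/mol, +12.4 kcal/mol to +14.8 kcal/mol for four in five; here it lies inside that range. For a further reaction of the class: its electronic barrier plus 13.5 kcal/mol, margin 1.3 kcal/mol: enough in at least four of five counted reactions. For this reaction the sum is 38.5 kcal/mol, the computed barrier 38.5 kcal/mol: a gap of 0.0 kcal/mol, inside the margin.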